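The cyclobutyl member: `O=[C:6]=[CH:3]Br.C1CC([CH:2]=[O:9])C1>>O=[C:6]1[C@@H:3](Br)[C@H:2](C2CCC2)[O:9]1`

The dimethoxymethyl member: `O=[C:6]=[CH:3]Br.COC(OC)[CH:2]=[O:9]>>COC(OC)[C@H:2]1[C@H:3](Br)[C:6](=O)[O:9]1`

The two reactions drawn here belong to one class: read from left to right, each is a [2+2] cycloaddition of a ketene with a carbonyl compound to a beta-lactone.

The single change between the two structures is the group on C2, the aldehyde carbon. In the cyclobutyl member this group is a cyclobutyl ring, a four-membered carbon ring attached through one of its ring carbons. In the dimethoxymethyl member it is a dimethoxymethyl group, one carbon that carries a hydrogen and two methoxy groups. The ketene is bromoketene in both members: C6 is its central carbon, double-bonded to the ketene oxygen, and C3 is its terminal carbon, carrying bromine and hydrogen. In each aldehyde, C2 carries a hydrogen and is double-bonded to O9. The bond changes are the same in both members. Two bonds form: C3-C2 joins the terminal ketene carbon to the aldehyde carbon, and C6-O9 joins the central ketene carbon to the aldehyde oxygen. C3-C6 drops to a single bond, and C2-O9 drops to a single bond. The varied group thus stands directly on an atom that gains a bond. Each product has a four-membered ring of three carbons and one oxygen. In that ring, C6 bears the carbonyl oxygen, C3 bears the bromine, and C2 bears the varied group.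

Every barrier below is an electronic energy at B3LYP-D3(BJ)/def2-SVP; no lower barrier is named where the two lie within 1.0 kcal/mol; one set of geometries, from the gas phase, serves both media; both members' barriers are counted from the separated molecules.

The cyclobutyl member comes to a barrier of 12.5 kcal/mol in the gas phase, the dimethoxymethyl member to one of 11.4 kcal/mol: the two lie 1.1 kcal/mol apart, and the dimethoxymethyl member has the lower barrier.

The cyclobutyl member's barrier stands at 10.9 kcal/mol and the dimethoxymethyl member's at 12.5 kcal/mol in a conductor-like polarizable continuum model of acetonitrile; the gap is 1.6 kcal/mol, and the lower barrier is the cyclobutyl member's.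

The change from the gas phase to the conductor-like model of acetonitrile moves the cyclobutyl member's barrier by -1.6 kcal/mol and the dimethoxymethyl member's by +1.1 kcal/mol: the gap (the dimethoxymethyl member's barrier less the cyclobutyl member's) goes from -1.1 kcal/mol to +1.6 kcal/mol and so moves by 2.7 kcal/mol.

Among 455 counted pairs that 355 reactions of the class form, a barrier's move has a median size of 0.9 kcal/mol, a gap's move one of 0.7 kcal/mol, and eight of ten gaps move by no more than 1.5 kcal/mol; 332 of the pairs have a gap that is called in the gas phase: in the conductor-like model of acetonitrile the order is kept in 306 of these, turned round in 5 and too close to call in 21; this pair is one of those counted.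

When a further pair of the class is taken up, what the gap is in the gas phase serves as the estimate in the conductor-like model of acetonitrile, and eight of ten stay within 1.5 kcal/mol of that; the barriers themselves move somewhat further: 0.9 kcal/mol in the median against 0.7 kcal/mol, less than twice as far; the 1.5 kcal/mol comes from the spread of the gaps' moves and says nothing of the error of the continuum model.

This pair's gap moves by 2.7 kcal/mol, beyond the allowance of 1.5 kcal/mol; the dimethoxymethyl member has the lower barrier in the gas phase and the cyclobutyl member in the conductor-like model of acetonitrile: the order turns.

How often such an estimate holds was counted on some computed cases of the class; for further cases it may hold less often.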